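In `COC(=O)[C:2]#[N+:6][S-:5].CC(C)(C)[C:1]#[CH:7]>>COC(=O)[c:2]1[n:6][s:5][cH:7][c:1]1C(C)(C)C`, a methyl ester group sits on C2, the carbon of the nitrile sulfide, a tert-butyl group sits on C1 of the alkyne, and C7, the other alkyne carbon, carries a hydrogen. As drawn, from left to right, this step is a 1,3-dipolar cycloaddition of a nitrile sulfide to an alkyne.

What are the molecules on the two sides? On the left stand the methyl ester of a nitrile sulfide, whose chain runs from C2 through N6 to S5, with a formal positive charge on N6 and a formal negative charge on S5, and tert-butylacetylene, whose C1-C7 is a triple bond. C2-N6 is drawn as a triple bond as well. On the right stands one neutral molecule, an isothiazole with a ring of five members, which bears the ester group and the tert-butyl group on the neighbouring ring carbons C2 and C1.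

Which bonds are new on the right? C2-C1 forms, and it joins the carbon with the ester group to the carbon with the tert-butyl group. S5-C7 forms, and it joins the sulfur to the carbon with the hydrogen. Those two bonds close the ring.

Which bonds are gone? No pair of atoms bonded on the left stands unbonded on the right. C2-N6 and C1-C7, triple bonds as drawn on the left, stand on the right as bonds of the ring.

One set of geometries, optimised at B3LYP-D3(BJ)/def2-SVP, serves both levels; the energies are electronic, in the gas phase; reaction energies are differences between the separate, relaxed molecules of the two sides.

From B3LYP/def2-SVP to B3LYP-D3(BJ)/def2-SVP this step's reaction energy goes from -72.9 kcal/mol to -82.6 kcal/mol; the shift is -9.7 kcal/mol.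

In this class, with 396 steps counted, the shift has its median at -8.8 kcal/mol; -10.6 kcal/mol to -7.0 kcal/mol holds eight of ten; among those counted, this step lies inside that span.

As to a further step of the class, take 8.8 kcal/mol off the value at B3LYP/def2-SVP, and the result estimates its reaction energy at B3LYP-D3(BJ)/def2-SVP, allowing 1.8 kcal/mol, as far as that span reaches from the median; that margin is on the change of level alone.

Applied to this step, the rule turns -72.9 kcal/mol into -81.7 kcal/mol (less 8.8 kcal/mol); the calculation at B3LYP-D3(BJ)/def2-SVP has -82.6 kcal/mol, 0.9 kcal/mol away, inside the margin.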